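`C[C:6]1=[C:1](C=O)[C@H:9]2CC[C@@H:7]1[C:3]2=[O:2]>>C[C:6]1=[CH:7]CC[CH:9]=[C:1]1C=O.[C-:3]#[O+:2]`

`C[C:6]1=[C:1](c2ccccc2)[C@@H:9]2CC[C@H:7]1[C:3]2=[O:2]>>C[C:6]1=[CH:7]CC[CH:9]=[C:1]1c1ccccc1.[C-:3]#[O+:2]`

Read from left to right, both reactions drawn here are of one class: each is a cheletropic loss of carbon monoxide from a cyclic ketone to a diene.

The skeleton is the same in both reactions, and the same bonds change in each. Each starting ketone is a six-membered carbon ring with a one-carbon bridge across it, and that bridge is the ketone carbon. C3 is that carbon, double-bonded to O2 and joined to the two bridgeheads, C9 and C7, each of which carries one hydrogen. Two links run between the bridgeheads: on one side two methylene groups, on the other the double bond C1-C6. C6 carries a methyl group in both molecules.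

Two bonds break, C9-C3 and C7-C3, and no bond is drawn between atoms that started apart. C3 and O2 leave as carbon monoxide, with C3-O2 rising from a double to a triple bond. In the ring that remains, C1-C6 drops to a single bond, while C9-C1 and C6-C7 each rise to a double bond. The two methylene groups stay as they were.

The one change is the group on C1: the formyl member has a formyl group there, and the phenyl member has a phenyl ring. C1 is an end of neither breaking bond. It stands next to C9, one end of C9-C3, and it is itself an end of C1-C6 and C9-C1. Each reaction gives carbon monoxide and a ring diene that keeps the group on C1 and the methyl group on C6.

Gaps of 1.0 kcal/mol or less are left uncalled; one set of geometries, from the gas phase, serves both media; for either member a barrier is the height above the reactant at its lowest located minimum; the numbers compared are electronic energies at B3LYP-D3(BJ)/def2-SVP.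

In the gas phase the barrier is 34.3 kcal/mol for the formyl member and 36.6 kcal/mol for the phenyl member: the two lie 2.3 kcal/mol apart, and the formyl member has the lower barrier.

The barriers in a conductor-like polarizable continuum model of acetonitrile are 37.0 kcal/mol for the formyl member and 38.7 kcal/mol for the phenyl member; between the two lies a gap of 1.7 kcal/mol, the formyl member being the lower.

The barriers move by +2.7 kcal/mol for the formyl member and by +2.1 kcal/mol for the phenyl member between the gas phase and the conductor-like model of acetonitrile; with its sign, as the phenyl member's barrier less the formyl member's, the gap reads +2.3 kcal/mol and then +1.7 kcal/mol: a move of 0.6 kcal/mol.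

Taking the counted pairs of the class together, 320 pairs of 264 reactions, 2.0 kcal/mol is the median size of a barrier's move and 0.3 kcal/mol that of a gap's; eight of ten gaps move by 0.6 kcal/mol or less; counted over the 131 pairs whose gap is called in the gas phase: the same order in the conductor-like model of acetonitrile in 116, the other order in none, too close to call in 15; this pair is among those counted.

When a further pair of the class is taken up, the gap in the conductor-like model of acetonitrile is usually found within 0.6 kcal/mol of the gap in the gas phase; a single barrier is another matter: its median move, 2.0 kcal/mol, is at least twice the gap's, 0.3 kcal/mol; what is counted is how the change of medium carries through a pair, not the error of the continuum model.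

The gap of this pair moves by 0.6 kcal/mol, which lies within the 0.6 kcal/mol of eight in ten; the order of the two holds, with the formyl member the lower in the gas phase as in the conductor-like model of acetonitrile.

How often such an estimate holds was counted on some computed cases of the class; for further cases it may hold less often.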